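`C[N:1]1[C:9](=[O:2])[C:5](=O)[CH:4]=[C:6]1c1c(F)c(F)c(F)c(F)c1F`

Student: Can you walk me through this step, from the drawn ring to whatever leaves it?

Tutor: Gladly, and we start with what the drawing gives us. The reactant is a five-membered ring. N1 carries a methyl group and sits between C9 and C6. C9 is a carbonyl carbon bearing O2, and its neighbour C5 is a second carbonyl carbon. C4 carries one hydrogen and is double-bonded to C6, and C6 carries the pentafluorophenyl group. Written out, the step is `C[N:1]1[C:9](=[O:2])[C:5](=O)[CH:4]=[C:6]1c1c(F)c(F)c(F)c(F)c1F>>C/[N:1]=[C:6](\c1c(F)c(F)c(F)c(F)c1F)[CH:4]=[C:5]=O.[C-:9]#[O+:2]`. The step drawn here, read from left to right, is a loss of carbon monoxide from a pyrrole-2,3-dione to an imidoylketene.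

Now read the two sides against each other. Two bonds break in the drawing, N1-C9 and C9-C5, so C9 and O2 leave as carbon monoxide. On the chain left behind, N1-C6 rises to a double bond, C5-C4 rises to a double bond, and C4-C6 drops to a single bond; in the carbon monoxide, C9-O2 rises to a triple bond.

Before any numbers, here is how a forecaster working blind read these structures. The forecaster reasoned that C9-C5 would be weak between its two carbonyl carbons, and that N1-C9 would resist as an amide bond. It expected C9-C5 to stretch first and N1-C9 to lengthen only afterwards. The forecaster concluded that the path would run in two stages. The forecaster expected a central transition state because both bonds would have to break before the conjugated chain gave anything back. It also expected the barrier to pay for the amide link and the ring that would be given up.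

Now we can walk the path. What follows is electronic energy at B3LYP-D3(BJ)/def2-SVP in the gas phase wherever nothing else is named, with each barrier counted from the minimum at the reactant end of the path. The bond orders are of Wiberg's kind, in the IAO basis and the charges are IAO charges.

Watch N1-C9 and C9-C5 as we go. 3% into the stretch of the path in which the bonds change, the electronic energy at B3LYP-D3(BJ)/def2-SVP in the gas phase stands at 8.6 kcal/mol above the minimum at the reactant end of the path; N1-C9 is 1.43 Å long (bond order 1.07), C9-C5 is 1.72 Å long (0.78).

Where does the transition state lie? The transition state lies at 55% of the stretch of the path in which the bonds change. The blind forecast that the transition state would be central does not hold: judged by how far the bond changes have come, the transition state is late.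

How high is the climb to it? The calculation gives a barrier in electronic energy above the minimum at the reactant end of the path at B3LYP-D3(BJ)/def2-SVP in the gas phase that comes to 43.7 kcal/mol. Beside it stands a barrier in electronic energy above the minimum at the reactant end of the path at ωB97M-V/def2-TZVP//B3LYP-D3(BJ)/def2-SVP in the gas phase that comes to 41.9 kcal/mol. The blind forecast of 32.0 kcal/mol for the barrier in electronic energy above the minimum at the reactant end of the path at B3LYP-D3(BJ)/def2-SVP in the gas phase came out 11.7 kcal/mol too low.

And what shape does the path have? The blind forecast that the path would run in two stages does not hold: the path has a single stage.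

Next, take each of the two breaking bonds on its own. N1-C9 is half changed at 36% of the stretch of the path in which the bonds change, and C9-C5 is half changed at 41% of that stretch. Concerning the sequence, the blind forecast that C9-C5 would change before N1-C9 along the path stays open: the calculation does not settle it.

Now return to N1-C9 and C9-C5 once more. 99% into the stretch of the path in which the bonds change, the electronic energy at B3LYP-D3(BJ)/def2-SVP in the gas phase stands at 39.1 kcal/mol above the minimum at the reactant end of the path; N1-C9 is 2.51 Å long (bond order 0.11), C9-C5 is 2.81 Å long (0.03). At 99% of that stretch the path is not yet at its end: the energy there lies 4.0 kcal/mol above the minimum at the product end of the path. The step comes with a reaction energy of 35.1 kcal/mol in electronic energy between the minima at the two ends of the path at B3LYP-D3(BJ)/def2-SVP in the gas phase. This step's reaction energy is better taken from ωB97M-V/def2-TZVP, which on the same geometries gives +26.0 kcal/mol.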